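The ring of atoms in which the bonds change has five members at the saddle point, and they carry their labels in this reaction: `C/[N+:4]([CH2-:7])=[CH:9]/c1ccc(F)cc1.C[C:8]#[CH:5]>>C[N:4]1[CH2:7][C:8](C)=[CH:5][C@@H:9]1c1ccc(F)cc1`. The step drawn here, read from left to right, is a 1,3-dipolar cycloaddition of an azomethine ylide to an alkyne.

The ylide is a chain of three atoms: C7, N4 and C9. C7 is a methylene end with a formal negative charge. N4 carries a formal positive charge and a methyl group, and it is double-bonded to C9. C9 bears one hydrogen and a para-fluorophenyl group. The alkyne has its triple bond between C8, which bears a methyl group, and C5, which bears one hydrogen. C7-C8 forms at one end of the chain, and C9-C5 forms at the other. C9-N4 drops to a single bond, and C5-C8 drops from a triple to a double bond. The product is a neutral five-membered ring: N4 is now a ring amine nitrogen, C7 a ring methylene, C9 a stereocentre, and C8 and C5 the two carbons of the ring's double bond.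

The class here is one where two molecules meet at the saddle point; the barriers stand above the separated molecules, and B3LYP-D3(BJ)/def2-SVP, gas phase, supplied energies, geometries and harmonic frequencies. The zero-point energy is the vibrational energy left at absolute zero; the saddle point's share less the starting point's is added to the electronic barrier. In electronic energy the barrier is 2.2 kcal/mol, with zero-point energy 3.4 kcal/mol: this step's correction comes to +1.2 kcal/mol. 209 steps counted for the class: a median correction of +1.2 kcal/mol, four in five between +0.7 kcal/mol and +1.6 kcal/mol; this step's correction lies inside that range. With only the electronic barrier of a further step in hand: add 1.2 kcal/mol, keep 0.5 kcal/mol as margin; at least four of five counted steps lay inside. 2.2 kcal/mol plus 1.2 kcal/mol makes 3.4 kcal/mol; computed: 3.4 kcal/mol; the gap, 0.0 kcal/mol, lies inside the margin.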